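In `C[NH:1][CH:2]=O.N/[CH:4]=[CH:8]\O>>C[NH:1][C@@H:4](N)[C@@H:8](O)[CH:2]=O`, N1 carries a methyl group and a hydrogen, C2 is a formyl carbon bound to N1, C4 carries an amino group and C8 carries a hydroxyl group. Sorted by what happens to the bonds, this step stands with steps that start from two molecules, from a public data set, recomputed alike, in which likewise a carbon-carbon bond forms, a carbon-nitrogen bond forms, a carbon-nitrogen bond breaks and a carbon-carbon double bond becomes a single bond. Of a structure only the changing bonds, and which of them have an atom in common, decide on membership; 10 non-hydrogen atoms is the largest member's size.

What are the two molecules? The molecule holding N1 and C2 is a formamide. The molecule holding C4 and C8 is both an enol and an enamine, with one hydrogen on each of these two alkene carbons, and the amino and hydroxyl groups stand cis across the double bond as drawn.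

Which bonds change? The amide bond N1-C2 breaks. The new bond C2-C8 forms between the formyl carbon and the hydroxyl-bearing carbon, and the new bond N1-C4 forms between the amide nitrogen and the amino-bearing carbon. C8-C4 drops to a single bond. At the saddle point, the reacting atoms N1, C2, C8 and C4 make up a ring of four atoms.

What is new in the product? C2 is now an aldehyde carbon bound to C8. N1 is now an amine nitrogen bound to C4, which bears two nitrogens and a hydrogen. C4 and C8 are both stereocentres as drawn.

On geometries from B3LYP-D3(BJ)/def2-SVP throughout: electronic energies in the gas phase, with barriers from the separated molecules. -0.9 kcal/mol: by so much this step's barrier moves from M06-2X/def2-TZVP, 43.3 kcal/mol, to ωB97M-V/def2-TZVP, 42.4 kcal/mol. The 217 steps of its class computed alike show -0.9 kcal/mol in the median for that change, eight of ten between -2.0 kcal/mol and +0.2 kcal/mol: this step lies inside that span. Here the allowance outweighs the class's median move, -0.9 kcal/mol; the barrier at ωB97M-V/def2-TZVP of a next step computed alike is estimated by its barrier at M06-2X/def2-TZVP with the class's median added, give or take 1.1 kcal/mol: the sum lay that near in eight of ten or more of the steps counted. Two distances for this step: 0.9 kcal/mol between its barriers at M06-2X/def2-TZVP and at ωB97M-V/def2-TZVP as they stand, 0.0 kcal/mol once the median is added (42.4 kcal/mol): the latter is within the allowance. The 217 steps counted include this step.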